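One group separates the two structures. The 4-pyridyl member, `C[N:8]([C:3](=[O:2])c1ccncc1)[SiH:1](C)C`, carries a 4-pyridyl ring on C3, and the difluoromethyl member, `C[N:8]([C:3](=[O:2])C(F)F)[SiH:1](C)C`, carries a difluoromethyl group on that carbon. The methyl group on N8 and the silicon with its two methyl groups and one hydrogen are shared.

Where does this group stand relative to the reacting atoms? The step moves silicon from nitrogen to oxygen, as in `C[N:8]([C:3](c1ccncc1)=[O:2])[SiH:1](C)C>>C/[N:8]=[C:3](\c1ccncc1)[O:2][SiH:1](C)C` and `C[N:8]([C:3](C(F)F)=[O:2])[SiH:1](C)C>>C/[N:8]=[C:3](\C(F)F)[O:2][SiH:1](C)C`. Si1-O2 forms and Si1-N8 breaks, while N8-C3 rises to a double bond and C3-O2 drops to a single bond. C3 keeps all three of its neighbours. The varied group sits on this carbon, next to N8 and O2, the two atoms that trade the bond to Si1.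

What does the change at C3 do to the barrier? What follows is electronic energy at ωB97M-V/def2-TZVP on geometries from B3LYP-D3(BJ)/def2-SVP in the gas phase wherever nothing else is named, with each barrier counted from the reactant at its lowest located minimum. In the calculation, going from the difluoromethyl member to the 4-pyridyl member lowers the barrier in electronic energy above the reactant at its lowest located minimum at ωB97M-V/def2-TZVP//B3LYP-D3(BJ)/def2-SVP in the gas phase by 2.9 kcal/mol, from 16.4 kcal/mol to 13.5 kcal/mol.

What do the two saddle points look like? The group stands on C3, and O2 is attached to C3. The bond to take up next is Si1-O2, and then Si1-N8, at the other atom attached to C3. How far has each bond come, and what charge sits on Si1, N8 and O2? By bond order is meant the Wiberg bond order in the IAO basis, by charge the IAO charge, at B3LYP-D3(BJ)/def2-SVP. Set side by side, the two members are about the same in the share of its change in bond order that Si1-O2 has made, the share of its change in bond order that Si1-N8 has made, the charge on Si1, the charge on N8 and the charge on O2, all at the transition state.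

Where on the path does each saddle point stand? Here the transition state is central in both members.

Where does the step end for each member? As computed, the reaction energy in electronic energy between the separate, relaxed molecules of the two sides at ωB97M-V/def2-TZVP//B3LYP-D3(BJ)/def2-SVP in the gas phase for the difluoromethyl member, 2.7 kcal/mol, and that for the 4-pyridyl member, 1.8 kcal/mol, are about the same.

How does the comparison of barriers read on the geometry's own footing? For the same two transition states, the barrier in electronic energy above the reactant at its lowest located minimum at B3LYP-D3(BJ)/def2-SVP in the gas phase for the 4-pyridyl member, 14.9 kcal/mol, is lower than that for the difluoromethyl member, 18.4 kcal/mol.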